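`COc1c(CC=C(C)C)c(OC)c([C@]2(O)COc3cc(O)cc(O)c3C2=O)[c:4]c1OC[CH:7]=[CH2:3]`

The ring carbon C4 in `COc1c(CC=C(C)C)c(OC)c([C@]2(O)COc3cc(O)cc(O)c3C2=O)[c:4]c1OC[CH:7]=[CH2:3]>>COc1c(CC=C(C)C)c(OC)c([C@]2(O)COc3cc(O)cc(O)c3C2=O)[c:4]2c1OC[CH:7][CH2:3]2` bears no substituent, and each of its two ring neighbours carries a group. One holds an allyloxy group, and the other holds a fused ring system through a carbon bearing a hydroxyl group. C3 is the terminal methylene of the allyl group, and C7 is the carbon next to it. C3-C4 forms, and C3-C7 drops to a single bond. In kind, the step is an attack of an aryl radical on an allyl group that closes a six-membered ring.

The forecaster pictured C4 as a very reactive sigma aryl radical, with its unpaired electron in an in-plane orbital of high s character. The forecaster thought the new sigma bond would be far stronger than the alkene pi bond lost, so it expected a strongly exothermic step. The forecaster argued that the tether would add some cost, since the in-plane orbital at C4 would have to reach C3 with the link bent back over the ring edge. The forecaster concluded that the barrier would be the intrinsic addition barrier plus the cost of reaching the reactive arrangement. The forecaster reasoned that so exothermic a step should have an early transition state with a long forming bond; it thought the tether might compress that distance slightly.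

The allyl double bond appears with C3-C7 of length 1.32 Å at the start of the path. Next comes C3-C4 measuring 2.35 Å in the transition structure, with C3-C7 at 1.34 Å at the saddle. The guess of 2.32 Å for C3-C4 ended up 0.03 Å too short. The new ring closes with C3-C4 measuring 1.52 Å at the product end of the path, beside C3-C7 at 1.49 Å at the product end of the path.

How high is the climb? Gas-phase electronic energy is meant, counted from the minimum at the start of the path. The coordinates and energies were taken from OrbMol v2, a neural network potential. The computation gives a 6.9 kcal/mol barrier. The blind guess of 7.5 kcal/mol for the barrier proved 0.6 kcal/mol too high. The balance of the step is a -34.2 kcal/mol reaction energy from start to end of the path. The barrier comes from one starting conformer. The potential was built to copy ωB97M-V with def2-TZVPD.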